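The bonds we have to make are drawn in `CO[c:6]1o[cH:2][cH:8][cH:9]1.CC(=O)OC[CH:5]=[O:3]>>CO[C@:6]12O[C@H:2]([CH:8]=[CH:9]1)[C@@H:5](COC(C)=O)[O:3]2`: C2-C5 forms, and C6-O3 forms. Let us read the labels slowly. In `CO[c:6]1o[cH:2][cH:8][cH:9]1` the five-membered ring carries C2, C8, C9 and C6, with the ring oxygen between C2 and C6, and the methoxy group stands on C6. In `CC(=O)OC[CH:5]=[O:3]` the carbonyl pair is C5 and O3. Then C5-O3 drops to a single bond, and C8-C9 rises to a double bond.

Now the one change. In `CC[c:6]1[cH:9][cH:8][cH:2]o1` an ethyl group stands on C6 in place of the methoxy group, and everything else on the board stays as it was. The group that varies sits right on an atom that gains a bond. What does this swap do to the barrier? What happens at the new bond on C6, and at O3, the atom coming to it?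

Before any number, our convention: unless the sentence names something else, read every energy as electronic energy at ωB97M-V/def2-TZVP on geometries from B3LYP-D3(BJ)/def2-SVP in the gas phase and every barrier as measured from the separated molecules. From the ethyl member to the methoxy member the barrier in electronic energy above the separated molecules at ωB97M-V/def2-TZVP//B3LYP-D3(BJ)/def2-SVP in the gas phase goes down by 6.4 kcal/mol, from 19.9 kcal/mol to 13.5 kcal/mol.

Now we look at the two transition states, where the reacting atoms form a ring of six atoms, exo in each member. For the words we use there, by bond order is meant the Wiberg bond order in the IAO basis, by charge the IAO charge, at B3LYP-D3(BJ)/def2-SVP. Along the path, the transition state is central in both members.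

The change stands on C6, and the bond to ask about is C6-O3, set against C2-C5. Which of them has come further in each member? At the transition state of the ethyl member, C2-C5 is further along than C6-O3, and at the transition state of the methoxy member, C2-C5 is further along than C6-O3. How evenly do the two bonds change? The synchronicity at the transition state of the methoxy member, 0.58, is smaller than that at the transition state of the ethyl member, 0.74. Next, the shares of change: the two members are about the same in the mean share of their change in bond order that the two forming bonds have made, the charge on C2 and the charge on C5, all at the transition state.

What charge sits on the atom that carries the group? The charge on C6 at the transition state of the methoxy member, 0.48 e, is more positive than that at the transition state of the ethyl member, 0.32 e. And on O3? The charge on O3 at the transition state of the ethyl member, -0.51 e, is more positive than that at the transition state of the methoxy member, -0.57 e.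

Where does the step end? The reaction energy in electronic energy between the separate, relaxed molecules of the two sides at ωB97M-V/def2-TZVP//B3LYP-D3(BJ)/def2-SVP in the gas phase for the methoxy member, -7.9 kcal/mol, is lower than that for the ethyl member, -2.3 kcal/mol. Beside the first pair of barriers we set a second pair: the barrier in electronic energy above the separated molecules at B3LYP-D3(BJ)/def2-SVP in the gas phase for the methoxy member, 10.8 kcal/mol, is lower than that for the ethyl member, 18.1 kcal/mol.

Does the charge on O3 go along with the barrier in this pair? In this pair the lower barrier in electronic energy above the separated molecules at ωB97M-V/def2-TZVP//B3LYP-D3(BJ)/def2-SVP in the gas phase goes with the more negative charge on O3 at the transition state.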